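What does this carbonyl oxide do with the chlorinated enone, and how firm is the barrier from one calculation to the next?

Start with the drawing, which is all we need at the outset: `[CH2:4]=[O+:5][O-:2].CC(=O)/[CH:1]=[CH:8]/Cl>>CC(=O)[C@H:1]1[O:2][O:5][CH2:4][C@@H:8]1Cl`. Take the enone side. C1 carries the acetyl group and one hydrogen; C8, its neighbour across the double bond, carries the chlorine and one hydrogen. The two alkene carbons are therefore different: one stands next to a carbonyl group, and the other bears a halogen.

Now the other molecule. C4 is a bare methylene end, double-bonded to the central oxygen O5, which carries the formal plus charge. O2 is the terminal oxygen and carries the formal minus charge. That makes a chain of three atoms with C4 and O2 at its two ends, and it meets a pair of atoms, C1 and C8.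

Follow the labels across the arrow. C4 ends up bonded to C8, the carbon with the chlorine, and O2 ends up bonded to C1, the carbon with the acetyl group. Two bonds form in the same step, C4-C8 and O2-C1. C4-O5 drops to a single bond, and C8-C1 drops to a single bond. The product has a ring of five atoms: C1, O2, O5, C4 and C8. The two oxygens stay joined to each other, both formal charges are gone, and the acetyl group and the chlorine stand on neighbouring ring carbons.

All of this is one step with one saddle point, the endo transition state, with the acetyl carbonyl group s-cis to the C8-C1 double bond. How high is that saddle point? The structures cannot say, and the calculation has to.

Energies are electronic, at B3LYP-D3(BJ)/def2-SVP; the barrier is counted from the complex of the two partners; each number in a solvent rests on single points at the gas-phase geometries and is set against the gas phase; 0.5 kcal/mol or less counts as about the same.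

For the step from these two molecules to the ring, the calculation finds a barrier of 1.4 kcal/mol in the gas phase.

The conductor-like model raises the barrier by 0.6 kcal/mol in acetonitrile and raises it by 0.3 kcal/mol in toluene: the second counts as about the same as in the gas phase.

SMD raises the barrier by 0.2 kcal/mol in acetonitrile and lowers it by 0.1 kcal/mol in toluene: both count as about the same as in the gas phase.

For each solvent the two continuum models, the conductor-like one and SMD, give barriers within 0.5 kcal/mol of each other.

The charges are IAO charges.

In the drawing the labelled atoms are C1 and C8, the two alkene carbons, and C4, O5 and O2, the three atoms of the carbonyl oxide; C4-C8 and O2-C1 form at them, and C4-O5 and C8-C1 each drop to a single bond.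

At the transition state the labelled atoms bear about as much charge, signs aside, as at the reactant end of the path.

Take 100 steps computed alike whose labelled atoms bear about as much charge, signs aside, at the transition state: acetonitrile in the conductor-like model lowers the barrier in 51 of them, leaves it about the same in 33 and raises it in 16; this step is among the 16 with the higher barrier; in SMD acetonitrile leaves this step's barrier about the same.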